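`C1CC([NH2+:4][BH3-:9])C1.C[C:3](C(F)(F)F)=[O:8]>>C1CC([NH:4][BH2:9])C1.C[C@H:3](C(F)(F)F)[OH:8]`

`COC[NH2+:4][BH3-:9].C[C:3](C(F)(F)F)=[O:8]>>COC[NH:4][BH2:9].C[C@@H:3](C(F)(F)F)[OH:8]`

The pair shown is made of two reactions of a single class: each time, from left to right as drawn, a transfer of two hydrogens from an amine borane to a carbonyl group.

Both the cyclobutyl member and the methoxymethyl member take the same ketone, whose carbonyl carbon C3 bears a methyl group and a trifluoromethyl group and is double-bonded to O8. Both also start from an amine borane in which N4, drawn with a positive formal charge, holds the hydrogen H4 and is joined to B9, drawn with a negative formal charge, which holds the hydrogen H9. On the right-hand side stand two neutral molecules: an alcohol, with the former H9 on C3 and the former H4 on O8, and a boron-nitrogen compound that has lost H4 and H9. Two bonds form, H4-O8 and H9-C3, and two break, H4-N4 and B9-H9; C3-O8 drops to a single bond. The one change from member to member is the group on N4, an atom whose bonds change, and it sits there on both sides. In the cyclobutyl member it is a four-membered carbon ring, joined to N4 through a ring carbon. In the methoxymethyl member it is a methylene carbon on N4 that carries a methoxy group. On the right-hand side this group stands in the boron-nitrogen compound, and the alcohol holds none of it. The two members' alcohols are drawn as mirror images, but the hand is arbitrary: each reaction gives both enantiomers.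

The four numbers rest on the structures optimised in the gas phase; neither the kind of energy nor the level changes: each number is an electronic reaction energy at B3LYP-D3(BJ)/def2-SVP; a reaction energy is, for both members, the difference between the separate, relaxed molecules of the two sides, left-hand side subtracted from right-hand side; a difference of 1.0 kcal/mol or less is too close to call; above that, the lower reaction energy is the more negative or less positive one. In the gas phase the cyclobutyl member shows a reaction energy of -26.4 kcal/mol, the methoxymethyl member one of -27.1 kcal/mol, 0.7 kcal/mol from each other: no lower member is named. Taken in a conductor-like polarizable continuum model of toluene, the reaction energy is -21.7 kcal/mol in the cyclobutyl member's case and -22.9 kcal/mol in the methoxymethyl member's; the difference comes to 1.2 kcal/mol, and the lower value belongs to the methoxymethyl member. The methoxymethyl member's reaction energy less the cyclobutyl member's equals the energy of an exchange on paper, in which the methoxymethyl member's reaction runs forwards and the cyclobutyl member's backwards. The shifts from the gas phase to the conductor-like model of toluene are +4.7 kcal/mol (the cyclobutyl member) and +4.2 kcal/mol (the methoxymethyl member); the difference reads -0.7 kcal/mol in the gas phase and -1.2 kcal/mol in the conductor-like model of toluene and so changes by 0.5 kcal/mol. From 249 reactions of this class 271 pairs were formed and counted: the median shift of a reaction energy is 5.8 kcal/mol in size, the median change of a difference 0.4 kcal/mol; eight in ten differences change by 0.7 kcal/mol or less; of 198 pairs with a lower member in the gas phase, that member is still the lower in the conductor-like model of toluene in 190, the other one in none, and the call is too close in 8; this pair is one of the pairs counted for the class. If a pair is a new one of this class, take the difference as it stands in the gas phase and use that value in the conductor-like model of toluene: eight pairs out of ten stay within 0.7 kcal/mol; the ranking is kept in 190 of 198 ranked pairs; for a single reaction energy the median shift is 5.8 kcal/mol: at least twice a difference's 0.4 kcal/mol; the 0.7 kcal/mol reflects how the differences scatter, not how accurate the continuum model is. This pair: a change of 0.5 kcal/mol in the difference, within the 0.7 kcal/mol that covers eight pairs in ten; and a ranking is possible in the conductor-like model of toluene (the methoxymethyl member lower) but not in the gas phase.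

How often such an estimate holds was counted on some computed cases of the class; for further cases it may hold less often.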